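In `C=[C:4](O/[CH:3]=[CH:8]\C)[O:5]N>>C=[C:4]1O[CH:3]1[CH:8](C)[O:5]N`, the bonds C4-C3 and C8-O5 have to be made and the bond C4-O5 has to be broken: what barrier does this step have in each of two kinds of calculation on one set of geometries, where does it stand among steps of its class, and what is to be allowed for on a next step? The steps of one class all share one pattern of changing bonds between the same elements; in this step a carbon-carbon bond forms, a carbon-oxygen bond forms, a carbon-oxygen bond breaks and a carbon-carbon double bond becomes a single bond; the members are steps that start from one molecule, taken from a public data set and computed anew. Membership goes by the changing bonds and by which of them share an atom, not by what else the molecule bears; the largest member has 10 non-hydrogen atoms. The reactant is an open chain with no ring. C4 carries three groups: a methylene end through its double bond, O5, and an unlabelled ether oxygen that links it to C3. O5 bears an amino group. C3 carries that ether oxygen and one hydrogen, and a double bond joins it to C8, which carries one hydrogen and a methyl group. At the saddle point the reacting atoms C3, C4, O5 and C8 form a ring of four atoms. The product holds a three-membered ring of C4, C3 and the ether oxygen, and the methylene end stands outside that ring on C4. C3-C8 drops to a single bond, and C8 now bears O5 with its amino group, along with its methyl group and its hydrogen. Electronic energies in the gas phase, barriers from the minimum at the reactant end of the path; both levels on geometries from B3LYP-D3(BJ)/def2-SVP. Between B3LYP-D3(BJ)/def2-SVP and ωB97M-V/def2-TZVP this step's barrier moves by +4.8 kcal/mol: from 82.2 kcal/mol to 87.0 kcal/mol. Its class, 125 steps computed alike, has a median of +0.1 kcal/mol for that change, with eight of ten from -1.9 kcal/mol to +3.1 kcal/mol: this step lies over the upper end of that span. In the median the class hardly moves, by +0.1 kcal/mol: what matters is the allowance; take the barrier at B3LYP-D3(BJ)/def2-SVP of a next step computed alike and add the median of its class; the barrier at ωB97M-V/def2-TZVP should lie within 3.0 kcal/mol of that: of the steps counted, eight of ten or more bear that out. Taken as it is, this step's barrier at B3LYP-D3(BJ)/def2-SVP misses the one at ωB97M-V/def2-TZVP by 4.8 kcal/mol; the class's median added gives a sum of 82.3 kcal/mol, 4.7 kcal/mol away: outside the allowance. The 125 steps counted include this step.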